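The forecaster could see the structures, the bonds that change, the level, the medium and what was asked; it could see no number of the calculation. What does the drawing offer? The reaction as drawn is `CC(C)/[CH:2]=[N+:4](/C)[CH2-:9].c1coc([C:7]#[CH:8])n1>>CC(C)[C@@H:2]1[N:4](C)[CH2:9][C:7](c2ncco2)=[CH:8]1`.

As drawn, from left to right, this step is a 1,3-dipolar cycloaddition of an azomethine ylide to an alkyne.

Partner A is `[CH2-:9]/[N+:4](C)=[CH:2]\C(C)C`, which bears C2, N4 and C9, and partner B is `[CH:8]#[C:7]c1ncco1`, which bears C7 and C8. C2 bears the isopropyl group, C9 is the bare methylene end with the formal negative charge, and N4 carries the formal positive charge and a methyl group. On the alkyne, C7 bears the heteroaryl ring and C8 keeps the terminal hydrogen. C2-C8 forms and C9-C7 forms, so a ring of five atoms closes through N4. C2-N4 drops to a single bond, and the triple bond C8-C7 ends as the double bond of the new ring.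

How high should the barrier be? The forecaster reasoned that the ylide was a reactive, high-energy dipole and that an alkyne conjugated to a heteroaryl ring was a good dipolarophile. It concluded that the two should react readily.

How long should the forming bonds be at the saddle point? The forecaster expected C2-C8 to be the shorter of the two because C8 was the free terminal end of the alkyne. It reasoned that C9-C7 would stay longer because C7 carried the heteroaryl ring and would have to give up some conjugation.

Where on the path should the transition state lie? The forecaster reasoned that the step would release a great deal of energy, and it concluded that the transition state should be early.

Now the calculation, starting with the climb. The setting, unless another is named: enthalpy, ωB97M-V/def2-TZVP//B3LYP-D3(BJ)/def2-SVP, the gas phase, with a barrier measured from the separated molecules. The saddle point is a true one, with a single imaginary frequency of 212i cm-1. The first figure for the climb is a barrier that comes to 2.5 kcal/mol in enthalpy above the complex of the two partners at ωB97M-V/def2-TZVP//B3LYP-D3(BJ)/def2-SVP in the gas phase. The second figure is a barrier that comes to -2.5 kcal/mol in enthalpy above the separated molecules at ωB97M-V/def2-TZVP//B3LYP-D3(BJ)/def2-SVP in the gas phase. The blind forecast of 11.0 kcal/mol for the barrier in enthalpy above the separated molecules at ωB97M-V/def2-TZVP//B3LYP-D3(BJ)/def2-SVP in the gas phase turned out 13.5 kcal/mol too high.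

The separated molecules first bind to a complex that lies 5.0 kcal/mol below them; the saddle point lies above that complex and below the separated molecules: hence the minus sign.

For the whole step the calculation gives a -89.9 kcal/mol reaction energy in enthalpy between the separate, relaxed molecules of the two sides at ωB97M-V/def2-TZVP//B3LYP-D3(BJ)/def2-SVP in the gas phase.

What does it cost to bring the partners into shape? Reaching the saddle point takes 4.3 kcal/mol of electronic energy to distort partner A into its transition-state shape at B3LYP-D3(BJ)/def2-SVP in the gas phase. The same point takes 4.3 kcal/mol of electronic energy to distort partner B into its transition-state shape at B3LYP-D3(BJ)/def2-SVP in the gas phase. Against these stands an electronic interaction energy of -15.4 kcal/mol between the two distorted partners at the transition state at B3LYP-D3(BJ)/def2-SVP in the gas phase.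

How long are the forming bonds? The optimised structure has C2-C8 measuring 2.42 Å at the transition state. The forecast of 2.25 Å for C2-C8 turned out 0.17 Å too short. The other forming bond appears as C9-C7 measuring 2.69 Å. The forecast of 2.45 Å for C9-C7 turned out 0.24 Å too short. The finished ring has C2-C8 measuring 1.50 Å at the product end of the path and C9-C7 measuring 1.51 Å.

How do the partners stand to each other electronically? The charges are IAO charges and the bond orders are of Wiberg's kind, in the IAO basis, at B3LYP-D3(BJ)/def2-SVP. Among the frontier orbitals, the gap from the HOMO of partner B to the LUMO of partner A at B3LYP-D3(BJ)/def2-SVP, 6.8 eV, is larger than the gap from the HOMO of partner A to the LUMO of partner B at B3LYP-D3(BJ)/def2-SVP, 2.8 eV. As for the charge, partner A has given up 0.22 e of charge at the transition state, and partner B has taken up 0.22 e of charge at the transition state.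

How far have the bonds come at the saddle point? The forming bonds show a bond order of 0.22 for C2-C8 at the transition state and a bond order of 0.14 for C9-C7. The bonds already present stand at a bond order of 1.31 for C2-N4, a bond order of 1.38 for C9-N4 and a bond order of 2.58 for C8-C7. In terms of progress, C2-C8 has made 19% of its change in bond order, and C9-C7 has made 12% of its change in bond order. The two forming bonds have made 15% of their change in bond order on average. The structure has a synchronicity of 0.75 at the transition state. Along the path the bonds change in one stage. The blind forecast that the transition state would be early holds: the transition state is early.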